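Take the reaction as drawn, `C=C/[CH:1]=[N+:2](/C)[CH2-:5].CO[C:6]#[C:4]C>>C=C[C@@H:1]1[N:2](C)[CH2:5][C:6](OC)=[C:4]1C`, and start with what sits around the reacting atoms. C1 carries the vinyl group and C5 is a plain methylene end, with a methyl group on N2 between them. On the alkyne, C6 carries the methoxy group and C4 carries a methyl group. Now make one change. Replace the vinyl group with an ethyl group, and you have the partner `[CH2-:5]/[N+:2](C)=[CH:1]\CC`. Where does that change sit, relative to the reacting atoms? Right on C1, an atom that gains a bond. C1-C4 forms and C5-C6 forms, so a five-membered ring closes through C1, N2, C5, C6 and C4.

What would you expect from the drawings alone? The forecaster reasoned that a vinyl group on C1 would extend the delocalization of the dipole and stabilize the reactant. It expected that conjugation to be largely given up at the saddle point as C1 pyramidalized. The forecaster argued that an ethyl group would have no such stabilization to lose. The forecaster concluded that the ethyl member should have the lower barrier. It also estimated the gap that should separate the two.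

Here the level is ωB97M-V/def2-TZVP//B3LYP-D3(BJ)/def2-SVP in the gas phase, energies are told in electronic energy and a barrier is measured from the separated molecules, save where something else is named. The blind forecast that the ethyl member would have the lower barrier does not hold: the barrier in electronic energy above the separated molecules at ωB97M-V/def2-TZVP//B3LYP-D3(BJ)/def2-SVP in the gas phase for the vinyl member, 1.3 kcal/mol, is lower than that for the ethyl member, 3.0 kcal/mol. On the size of the gap, the blind forecast of 2.0 kcal/mol for the gap by which the ethyl member would lie below the other, both barriers taken in electronic energy above the separated molecules at ωB97M-V/def2-TZVP//B3LYP-D3(BJ)/def2-SVP in the gas phase, came out 3.7 kcal/mol too large. So what does the swap do to the barrier, going from one member to the other? In the calculation, the barrier in electronic energy above the separated molecules at ωB97M-V/def2-TZVP//B3LYP-D3(BJ)/def2-SVP in the gas phase of the ethyl member lies 1.7 kcal/mol above that of the vinyl member.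

Now you should look at the saddle points themselves. Bond orders are Wiberg bond orders in the IAO basis and charges are IAO charges, at B3LYP-D3(BJ)/def2-SVP. As computed, the transition state is early in both members. The group sits on C1. The bond to ask about next is C1-C4. In the optimised structures, C1-C4 at the transition state of the ethyl member, 2.72 Å, is shorter than that bond at the transition state of the vinyl member, 2.90 Å. And what about the other new bond, at the far end of the dipole? Here C5-C6 at the transition state of the ethyl member, 2.41 Å, is longer than that bond at the transition state of the vinyl member, 2.30 Å. Now compare the two forming bonds within each structure. C1-C4 at the transition state of the vinyl member, 2.90 Å, is longer than C5-C6, 2.30 Å. C5-C6 at the transition state of the ethyl member, 2.41 Å, is shorter than C1-C4, 2.72 Å.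

Where does the step end? In the calculation, the reaction energy in electronic energy between the separate, relaxed molecules of the two sides at ωB97M-V/def2-TZVP//B3LYP-D3(BJ)/def2-SVP in the gas phase for the ethyl member, -92.1 kcal/mol, is lower than that for the vinyl member, -89.6 kcal/mol. Another pair of barriers belongs here as well. The barrier in electronic energy above the separated molecules at B3LYP-D3(BJ)/def2-SVP in the gas phase for the ethyl member, 0.3 kcal/mol, is higher than that for the vinyl member, -1.4 kcal/mol.

Turn next to the charges on the reacting carbons. The two members are about the same in the charge on C1 and the charge on C6, all at the transition state. The carbon you should watch is C5, the methylene end. The charge on C5 at the transition state of the vinyl member, -0.27 e, is more positive than that at the transition state of the ethyl member, -0.32 e. Does the barrier go with that charge on C5 in this pair?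

In this pair the lower barrier in electronic energy above the separated molecules at ωB97M-V/def2-TZVP//B3LYP-D3(BJ)/def2-SVP in the gas phase goes with the less negative charge on C5 at the transition state.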